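`C/[N:3]=[C:8](\C)[C:6](N)=[C:9]=O`

Question: what does replacing the amino group on C6 by a methyl group do to the barrier for ring closure of an imine-bearing ketene, and what do the two transition states show?

Read the structures as drawn. The amino member has the reactant `C/[N:3]=[C:8](\C)[C:6](N)=[C:9]=O`, and the methyl member has `C/[N:3]=[C:8](\C)[C:6](C)=[C:9]=O`. In both, the imine nitrogen N3 carries a methyl group and is doubly bonded to C8, which carries a methyl group of its own. C8 is singly bonded to C6, and C6 is doubly bonded to the ketene carbon C9, which bears the terminal oxygen. The group that varies sits on C6. This atom takes no part in the new bond, but it is the direct neighbour of C9 and of C8, and it belongs to two of the bonds that change. In the products, `C[N:3]1[C:9](=O)[C:6](N)=[C:8]1C` and `C[N:3]1[C:9](=O)[C:6](C)=[C:8]1C`, the new bond N3-C9 forms. C6-C9 drops to a single bond, C6-C8 rises to a double bond, and C8-N3 drops to a single bond. The product ring has four members, with a carbonyl group at one corner. Nothing else differs between the two reactions.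

The forecaster reasoned that the barrier would depend mainly on how readily the ketene carbon accepts the lone pair of the incoming nitrogen. It thought that a methyl group would give hardly any electron density and would leave that carbon open to attack. The amino group was expected to push its lone pair toward the ketene carbon and the oxygen, and the forecaster argued that this should make the carbon a poorer target. The forecaster also expected the amino reactant to be more delocalised, and it reasoned that some of this would have to be given up on closure. In the forecaster's view the amino group would earn back hardly any stabilisation in the ring. The forecaster concluded that the methyl member would have the lower barrier, with a gap between the two that should stay small.

On conventions: unless something else is named, an energy here is an electronic energy at B3LYP-D3/TZVP in the gas phase, and a barrier is counted from the reactant as the data set optimised it on its own. The energies are the RGD1 data set's own, at B3LYP-D3/TZVP; the set assigned each saddle point to its reaction with a trained classifier and reports no path followed from any of them at a DFT level; bond orders and charges are ours, at B3LYP-D3(BJ)/def2-SVP on the data set's geometries. On which member closes over which barrier: the blind forecast that the methyl member would have the lower barrier does not hold: the barrier in electronic energy at B3LYP-D3/TZVP in the gas phase (above the reactant as the data set optimised it on its own) for the methyl member, 15.4 kcal/mol, is higher than that for the amino member, 12.4 kcal/mol. As for the size of the difference, the blind forecast of 2.5 kcal/mol for the gap by which the methyl member would lie below the other, both barriers taken in electronic energy at B3LYP-D3/TZVP in the gas phase (above the reactant as the data set optimised it on its own), came out 5.5 kcal/mol too large. Taken from one member to the other, the barrier in electronic energy at B3LYP-D3/TZVP in the gas phase (above the reactant as the data set optimised it on its own) of the amino member lies 3.0 kcal/mol below that of the methyl member.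

Now the two saddle points, where the reacting atoms form a ring of four atoms. For what follows, bond orders are Wiberg bond orders in the IAO basis and charges are IAO charges, at B3LYP-D3(BJ)/def2-SVP on the data set's geometries. The group stands next to C9. At that atom the calculation finds a charge of 0.42 e on C9 at the transition state of the amino member and a charge of 0.44 e on C9 at the transition state of the methyl member. For the new bond and its nitrogen, the two members are about the same in the share of its change in bond order that N3-C9 has made and the charge on N3, all at the transition state. On position, the transition state is central in both members. Last comes the product side of the step: the reaction energy in electronic energy at B3LYP-D3/TZVP in the gas phase (between the molecules of the two sides, each as the data set optimised it on its own) for the methyl member, 5.4 kcal/mol, is higher than that for the amino member, 3.0 kcal/mol.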